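`C[C:9]([CH:1]=[CH2:3])=[CH2:4].c1csc([CH:5]=[O:8])c1`

The ring to keep in view is the ring of six reacting atoms at the transition state, C3, C1, C9, C4, O8 and C5, here the endo one. The reaction as drawn is `C[C:9]([CH:1]=[CH2:3])=[CH2:4].c1csc([CH:5]=[O:8])c1>>C[C:9]1=[CH:1][CH2:3][C@H:5](c2cccs2)[O:8][CH2:4]1`. As drawn, from left to right, this step is a hetero-Diels-Alder reaction of a diene with a heterodienophile. The diene is isoprene: a chain of four carbons, with double bonds C3-C1 and C9-C4 joined by the single bond C1-C9. C3 and C4 are its two methylene ends, C1 bears one hydrogen, and C9 bears the methyl group. The other molecule is the aldehyde of thiophene: the carbonyl carbon C5 bears one hydrogen and the thiophene ring, attached through the ring carbon next to sulfur, and O8 is doubly bonded to C5. Two bonds form: C3-C5 joins one methylene end to the aldehyde carbon, and C4-O8 joins the other methylene end to the oxygen. C3-C1, C9-C4 and C5-O8 each drop to a single bond, and C1-C9 rises to a double bond. The new ring of the product holds O8 and the double bond C1-C9, and C5, with its hydrogen and the thiophene ring, is now a stereocentre, drawn with one configuration. B3LYP-D3(BJ)/def2-SVP for energies, geometries and harmonic frequencies alike, ideal gases at 298.15 K and 1 atm each; in this class two molecules meet at the saddle point, and barriers count from the separated molecules. Zero-point energy, thermal enthalpy and entropy all change on the way up; the first two changes, and minus the temperature times the third, make the electronic barrier a free energy of activation. +14.4 kcal/mol: that is the correction of this step, whose barrier is 22.7 kcal/mol in electronic energy and 37.1 kcal/mol in free energy. By itself the entropy term is +13.6 kcal/mol: two molecules that moved freely are one unit at the saddle point, and that motion is now vibration. +15.1 kcal/mol is the median correction over 630 of the class's steps, and +14.2 kcal/mol to +15.9 kcal/mol holds four in five of them; the step told here lies inside that range. To estimate a further step of this class, add 15.1 kcal/mol to its electronic barrier and expect to be within 0.9 kcal/mol, as for at least four in five counted steps. 22.7 kcal/mol plus 15.1 kcal/mol makes 37.8 kcal/mol; computed: 37.1 kcal/mol; the gap, 0.7 kcal/mol, lies inside the margin.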